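The bonds to be made and broken can be read from the drawn reaction `COC(=O)[CH2:3][C:7](C)(C)[S@:9](C)=[O:8]>>COC(=O)[CH:3]=[C:7](C)C.C[S:9][OH:8]`: H3-O8 forms, while H3-C3 and C7-S9 break. As drawn, from left to right, this step is a sulfoxide syn elimination.

The reactant, `COC(=O)[CH2:3][C:7](C)(C)[S@:9](C)=[O:8]`, is a methyl ester whose carbonyl carbon is bonded to C3, a methylene carbon that bears H3 and one further hydrogen. C3 is joined to C7, and C7 carries two methyl groups and the sulfur atom S9. S9 has a defined configuration as drawn; it bears a methyl group and is double-bonded to the oxygen atom O8. Hydrogen H3 passes from C3 to O8, and S9 leaves C7 with its methyl group and O8. C3-C7 rises to a double bond.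

The product side holds two separate molecules. One is the unsaturated methyl ester `COC(=O)[CH:3]=[C:7](C)C`, in which C3 bears a single hydrogen and C7 has only carbon partners. The other is methanesulfenic acid, `C[S:9][OH:8]`, in which S9 is bonded to a methyl group and by a single bond to O8, and O8 carries the former H3.

Reaction energies are differences between the separate, relaxed molecules of the two sides; the geometries come from B3LYP-D3(BJ)/def2-SVP and stay the same at both levels; the comparison is of electronic energies in the gas phase. The reaction energy of this step is 9.1 kcal/mol at B3LYP-D3(BJ)/def2-SVP, 12.7 kcal/mol at B3LYP-D3(BJ)/def2-TZVP; that is a shift of +3.6 kcal/mol. Among the 121 steps counted for this class, the shift has its median at +4.7 kcal/mol; +2.9 kcal/mol to +6.1 kcal/mol holds eight of ten; this step is among those counted and lies inside that span. Given a further step of the class, the class's rule gives that step's reaction energy at B3LYP-D3(BJ)/def2-TZVP as the one at B3LYP-D3(BJ)/def2-SVP plus 4.7 kcal/mol; 1.8 kcal/mol is the margin, that span's farthest reach from its median; the margin tells how well the one level can stand in for the other in this class, not how accurate either is. This step by the rule: 9.1 kcal/mol plus 4.7 kcal/mol comes to 13.8 kcal/mol; the calculation at B3LYP-D3(BJ)/def2-TZVP has 12.7 kcal/mol, 1.1 kcal/mol away, inside the margin; if the 4.7 kcal/mol is left out, the gap comes to 3.6 kcal/mol.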